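Read from its structures, the step is drawn as `O=S(=O)(C(F)F)[N:6]=[S@@:2](c1ccccc1)[CH2:3][CH3:7]>>[CH2:7]=[CH2:3].O=S(=O)(C(F)F)[NH:6][S:2]c1ccccc1`. On the left, sulfur S2 carries a phenyl ring and an ethyl group, attached through C3 with C7 at its end. S2 is doubly bonded to N6, and N6 carries a sulfonyl group that bears a difluoromethyl group. On the right stand a two-carbon alkene and a sulfur S2 singly bonded to N6, which now carries the former H7. H7-C7 breaks, H7-N6 forms, C3-S2 breaks and C7-C3 rises to a double bond. The step drawn here, read from left to right, is a syn elimination of a sulfilimine over five centres, the nitrogen taking the beta hydrogen, giving an alkene and a sulfenamide.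

The forecaster reasoned that the sulfonyl group on N6 would make that nitrogen a weaker base. That should raise the cost of moving H7 onto it. With only hydrogens on C7, the barrier should sit somewhat higher than for a more substituted substrate. The forecaster reasoned that one carbon-sulfur bond and one carbon-hydrogen bond would be traded for a carbon-carbon pi bond and the H7-N6 bond. The sulfonyl group and the sulfenyl sulfur should delocalise the lone pair of the product's nitrogen. The forecaster concluded that the step would release energy in electronic terms.

The setting, unless another is named: electronic energy, ωB97M-V/def2-TZVP//B3LYP-D3(BJ)/def2-SVP, the gas phase, with a barrier measured from the reactant at its lowest located minimum. The calculation gives a barrier of 34.8 kcal/mol at ωB97M-V/def2-TZVP//B3LYP-D3(BJ)/def2-SVP in the gas phase, in electronic energy, above the reactant at its lowest located minimum. The blind forecast of 29.0 kcal/mol for the barrier in electronic energy above the reactant at its lowest located minimum at ωB97M-V/def2-TZVP//B3LYP-D3(BJ)/def2-SVP in the gas phase was 5.8 kcal/mol too low.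

From this bare electronic energy, the other kinds of energy can be taken in turn. Zero-point energy enters first, with a barrier of 31.0 kcal/mol at ωB97M-V/def2-TZVP//B3LYP-D3(BJ)/def2-SVP in the gas phase, in electronic energy with zero-point energy, above the reactant at its lowest located minimum. Free energy appears as a barrier of 31.1 kcal/mol at ωB97M-V/def2-TZVP//B3LYP-D3(BJ)/def2-SVP in the gas phase, in free energy (harmonic, 1 atm), above the reactant at its lowest located minimum. The treatment of low modes after Grimme gives each vibration an entropy between that of a harmonic oscillator and that of a free rotor, the closer to the rotor the softer the vibration, while zero-point energy and enthalpy stay harmonic. That treatment yields a barrier of 31.1 kcal/mol at ωB97M-V/def2-TZVP//B3LYP-D3(BJ)/def2-SVP in the gas phase, in free energy (low modes after Grimme, 1 atm), above the reactant at its lowest located minimum.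

Over the same geometries, the barrier in electronic energy above the reactant at its lowest located minimum in the gas phase, always with the saddle point and the minima on both sides as optimised at B3LYP-D3(BJ)/def2-SVP, comes to 22.8 kcal/mol at B3LYP-D3(BJ)/def2-SVP, 31.1 kcal/mol at M06-2X/6-31G(d), 33.7 kcal/mol at M06-2X/def2-TZVP, 34.2 kcal/mol at ωB97X-D/def2-TZVP and 34.8 kcal/mol at ωB97M-V/def2-TZVP.

Continuum media are added last: the barrier, counted from the reactant at its lowest located minimum, rises by 2.8 kcal/mol on the way from the gas phase into the SMD (solvation model based on density) continuum model of acetonitrile, at B3LYP-D3(BJ)/def2-SVP, in electronic energy, and the barrier, counted from the reactant at its lowest located minimum, rises by 1.2 kcal/mol on the way from the gas phase into the SMD (solvation model based on density) continuum model of toluene, at B3LYP-D3(BJ)/def2-SVP, in electronic energy.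

The path ends with a reaction energy of 4.8 kcal/mol at ωB97M-V/def2-TZVP//B3LYP-D3(BJ)/def2-SVP in the gas phase, in electronic energy, between the minima at the two ends of the path. The blind forecast of -6.0 kcal/mol for the reaction energy in electronic energy between the separate, relaxed molecules of the two sides at ωB97M-V/def2-TZVP//B3LYP-D3(BJ)/def2-SVP in the gas phase was 15.9 kcal/mol too low.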